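I start with the drawing. The bromo reaction is `Br/[CH:9]=[CH:6]/[CH:1]=[CH2:7].Fc1c(F)c(F)c(C[CH:2]=[O:4])c(F)c1F>>Fc1c(F)c(F)c(C[C@@H:2]2[CH2:7][CH:1]=[CH:6][C@@H:9](Br)[O:4]2)c(F)c1F`. The diene is `[CH2:7]=[CH:1]/[CH:6]=[CH:9]/Br`, with a bromine on C9. C9 is one end of the diene, and C7 is the other, a bare methylene end. The aldehyde is `[O:4]=[CH:2]Cc1c(F)c(F)c(F)c(F)c1F`. Its carbonyl is C2 and O4, and a pentafluorophenyl ring sits on the carbon next to C2. The other diene is `[CH2:7]=[CH:1]/[CH:6]=[CH:9]/C`, with a methyl group on C9 in place of the bromine. That is the one change. It sits directly on an atom that gains a bond.

Which bonds change? C7-C2 forms and C9-O4 forms. C2-O4 drops to a single bond. C7-C1 drops to a single bond, C6-C9 drops to a single bond, and C1-C6 rises to a double bond. I arrive at `Fc1c(F)c(F)c(C[C@@H]2CC=C[C@@H](Br)O2)c(F)c1F`, a six-membered ring with one oxygen in it, and the bromine stands on the ring carbon next to that oxygen.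

What would the change do to the barrier? The forecaster reasoned that the aldehyde carbonyl would act as a fairly electron-poor partner. It reasoned that the barrier should fall as the diene takes on electron density. A methyl group on C9 should push density into the diene. A bromine on C9 should pull density away, and its lone pairs would give too little back to make up the loss. The forecaster concluded that the methyl member would have the lower barrier. It guessed a size for that gap too.

Unless the sentence names something else, read every energy as electronic energy at ωB97M-V/def2-TZVP on geometries from B3LYP-D3(BJ)/def2-SVP in the gas phase and every barrier as measured from the separated molecules. Each member's transition state is the exo one; the endo paths are not compared here. The blind forecast that the methyl member would have the lower barrier holds: the barrier in electronic energy above the separated molecules at ωB97M-V/def2-TZVP//B3LYP-D3(BJ)/def2-SVP in the gas phase for the bromo member, 24.6 kcal/mol, is higher than that for the methyl member, 23.3 kcal/mol. The size of the gap: the blind forecast of 2.5 kcal/mol for the gap by which the methyl member would lie below the other, both barriers taken in electronic energy above the separated molecules at ωB97M-V/def2-TZVP//B3LYP-D3(BJ)/def2-SVP in the gas phase, came out 1.2 kcal/mol too large, which counts as a hit. Going from the methyl group on C9 to the bromine, the barrier in electronic energy above the separated molecules at ωB97M-V/def2-TZVP//B3LYP-D3(BJ)/def2-SVP in the gas phase of the bromo member lies 1.3 kcal/mol above that of the methyl member. I also check the method that built the geometries. The barrier in electronic energy above the separated molecules at B3LYP-D3(BJ)/def2-SVP in the gas phase for the methyl member, 17.6 kcal/mol, and that for the bromo member, 18.5 kcal/mol, are about the same.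

Now each transition state. Bond orders are Wiberg bond orders in the IAO basis, at B3LYP-D3(BJ)/def2-SVP. The group stands on C9. The bond to ask about next is C9-O4. The bromo member shows C7-C2 at 2.01 Å and C9-O4 at 2.06 Å at the transition state of the bromo member. The methyl member shows C7-C2 at 2.08 Å and C9-O4 at 2.07 Å at the transition state of the methyl member. I set the two side by side: the two members are about the same in the C9-O4 distance, the share of its change in bond order that C7-C2 has made and the share of its change in bond order that C9-O4 has made, all at the transition state.

Where does the step end? The reaction energy in electronic energy between the separate, relaxed molecules of the two sides at ωB97M-V/def2-TZVP//B3LYP-D3(BJ)/def2-SVP in the gas phase for the methyl member, -29.7 kcal/mol, is higher than that for the bromo member, -35.1 kcal/mol.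

I go back to the saddle points. The other forming bond is C7-C2, at the opposite end of the diene from the group. C7-C2 at the transition state of the bromo member, 2.01 Å, is shorter than that bond at the transition state of the methyl member, 2.08 Å. Inside the bromo structure, C7-C2 is further along than C9-O4 at the transition state of the bromo member. Does the C7-C2 distance at the transition state go along with the barrier in this pair?

In this pair the lower barrier in electronic energy above the separated molecules at ωB97M-V/def2-TZVP//B3LYP-D3(BJ)/def2-SVP in the gas phase goes with the longer C7-C2 distance at the transition state.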